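How high is the barrier for `COC/[CH:6]=[CH:7]/[CH:8]=[CH2:3].CCOC(=O)[C:5]#[CH:9]>>CCOC(=O)[C:5]1=[CH:9][CH2:3][CH:8]=[CH:7][C@H:6]1COC`, and what does its transition state look like?

The forecaster thought of the ester group first: it would pull electron density out of the triple bond and leave C9, the alkyne carbon remote from the carbonyl, the poorest site. The methoxymethyl group on C6 was thought to be a weak donor that would raise the density mostly at C3, the far end of the diene. The forecaster reasoned that C3-C9 should therefore be appreciably shorter and more developed at the transition state, since it joins the richest diene end to the poorest alkyne carbon. C6-C5 was expected to lag, because it joins the carbon carrying the ester group to the carbon carrying the methoxymethyl group. For the barrier, the forecaster reasoned that the alkyne geometry would cost some overlap, and that the ester activation and the alkyl donation on the diene should help. The forecaster concluded that the transition state would be early, because the reaction should be strongly exothermic and the forming bonds should still be long.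

Now for what the calculation says, one item at a time.

The step drawn here, read from left to right, is a Diels-Alder reaction with an alkyne as the dienophile.

Turning an acyl group about its bond to the alkyne carbon can give more than one saddle point, and only one of them is given here, so its barrier is not shown to be the lowest; in a check of twelve reactions of ester and ketone alkynes (b3lyp-d3bj with def2-svp, three starts each, one group turned) two or three were found, the next about as high as the lowest on ten.

Partner A is `[CH2:3]=[CH:8]/[CH:7]=[CH:6]/COC`, which bears C3, C6, C7 and C8, and partner B is `[CH:9]#[C:5]C(=O)OCC`, which bears C5 and C9. In the drawing, C3-C9 and C6-C5 are the two new bonds, and they close a six-membered ring. C8-C7 rises to a double bond, while C3-C8 and C7-C6 drop to single bonds and C9-C5 drops from a triple to a double bond.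

The optimised structure has C3-C9 at 2.04 Å at the transition state. The forecast of 2.15 Å for C3-C9 came out 0.11 Å too long, which counts as a hit. The other end of the alkyne shows C6-C5 at 2.65 Å. The forecast of 2.45 Å for C6-C5 came out 0.20 Å too short. For scale, the path ends with C3-C9 at 1.50 Å at the product end of the path and C6-C5 at 1.51 Å.

One note on the scale of the next numbers: charges are IAO charges and bond orders are Wiberg bond orders in the IAO basis, at B3LYP-D3(BJ)/def2-SVP. The two new bonds carry a bond order of 0.43 for C3-C9 at the transition state and a bond order of 0.18 for C6-C5. Along the chain of partner A stand a bond order of 1.32 for C8-C7, a bond order of 1.47 for C3-C8 and a bond order of 1.60 for C7-C6. The triple bond of partner B shows a bond order of 2.43 for C9-C5. C3-C9 stands at 41% of its change in bond order, and C6-C5 stands at 18% of its change in bond order. On average the two forming bonds stand at 29% of their change in bond order. The blind forecast that the transition state would be early holds: the transition state is early.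

Turning to the frontier orbitals, the gap from the HOMO of partner A to the LUMO of partner B at B3LYP-D3(BJ)/def2-SVP, 5.2 eV, is smaller than the gap from the HOMO of partner B to the LUMO of partner A at B3LYP-D3(BJ)/def2-SVP, 6.7 eV. Partner A has given up 0.13 e of charge at the transition state, and partner B has taken up 0.13 e of charge at the transition state.

Energy comes next: energies are given in electronic energy at ωB97M-V/def2-TZVP//B3LYP-D3(BJ)/def2-SVP in the gas phase and a barrier is counted from the separated molecules, unless something else is named. The cost of reaching the saddle point can be split between the partners. The electronic distortion energy of partner A at B3LYP-D3(BJ)/def2-SVP in the gas phase, 15.3 kcal/mol, is larger than that of partner B, 11.8 kcal/mol. Against that stands an electronic interaction energy of -17.6 kcal/mol between the two distorted partners at the transition state at B3LYP-D3(BJ)/def2-SVP in the gas phase. The 15.3 kcal/mol of electronic energy to distort partner A, the 11.8 kcal/mol of electronic energy to distort partner B and the electronic interaction energy of -17.6 kcal/mol between them add up to the barrier of 9.5 kcal/mol in electronic energy above the separated molecules at B3LYP-D3(BJ)/def2-SVP in the gas phase.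

The whole step carries a reaction energy of -69.9 kcal/mol at ωB97M-V/def2-TZVP//B3LYP-D3(BJ)/def2-SVP in the gas phase, in electronic energy, between the separate, relaxed molecules of the two sides. To your question of height, the calculation gives an 18.1 kcal/mol barrier at ωB97M-V/def2-TZVP//B3LYP-D3(BJ)/def2-SVP in the gas phase, in electronic energy, above the separated molecules. The blind forecast of 21.0 kcal/mol for the barrier in electronic energy above the separated molecules at ωB97M-V/def2-TZVP//B3LYP-D3(BJ)/def2-SVP in the gas phase came out 2.9 kcal/mol too high.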